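How high is the barrier of this step? Turn to the drawing first: `[CoH:4]<-1(<-[C-:2]#[O+])(<-[P:6](C)(C)C)(<-[CH2:1]=[CH:3]1CCCCCC#CC#C/C(=C/C(=O)C)O)<-[C-]#[O+]>>[Co:4]([C@H:3](CCCCCC#CC#C/C(O)=C/C(=O)C)[CH3:1])(<-[P:6](C)(C)C)(<-[C-]#[O+])<-[C-:2]#[O+]`. As drawn, the step is an insertion of an alkene into a cobalt-hydrogen bond that gives the branched alkyl. At the start Co4 carries trimethylphosphine and two carbon monoxide ligands. C2 is the carbon of a carbon monoxide ligand, and P6 is the phosphorus of the phosphine. H4 sits on Co4 as a hydride, and the alkene C1-C3 is held side-on through both carbons. C1 is its terminal methylene, and C3 carries the long chain, which runs through a diyne and ends in an enol ketone. In the end structure C3 is bonded to Co4, to the chain and to C1, and C1 is a methyl group that carries the former H4.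

Which atoms move? C1-H4 forms while Co4-H4 and Co4-C1 turn into an agostic contact. OrbMol v2 (a neural network potential) supplied structures and energies; OrbMol v2 was fitted to ωB97M-V/def2-TZVPD, and a small network taught at this level on similar steps corrected both geometries and energies. What spin does Co4 carry? All three points were calculated with paired spins, as a singlet. Which ligand arrangement was taken, and which group? One arrangement of the ligands was computed, and no other reactive group of the molecule was tested. How does the alkene lie on the metal? At the start the alkene lies across the line from Co4 to H4, and at the transition state it is still partly turned. Where does the phosphine stand? At the start P6 stands beside H4 on Co4, and at the end it still stands beside H4.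

Now the lengths, starting with the hydrogen in transit. C1-H4 is 1.72 Å at the saddle point and 1.17 Å in the second minimum, and Co4-H4 comes to 1.49 Å at the saddle point, against 1.47 Å in the first minimum and 1.75 Å in the second minimum. Co4-C1 is 2.05 Å in the first minimum, 2.09 Å at the saddle point and 2.20 Å in the second minimum, while at the transition state Co4-C3 is 2.06 Å, in the second minimum 1.95 Å. C3-C1 runs from 1.40 Å through 1.41 Å at the saddle point to 1.50 Å, and at the saddle point Co4-C2 reads 1.77 Å; it is 1.80 Å in the first minimum and 1.74 Å in the second minimum. Co4-P6 is 2.16 Å in the first minimum, 2.16 Å at the saddle and 2.20 Å in the second minimum, and the angle Co4-H4-C1 measures 81° in the transition structure. What does the end structure hide? At the end H4 and C1 are held by Co4 in an agostic contact that is not drawn.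

Back to the barrier. Barriers are counted from the starting minimum, in gas-phase electronic energy. The path passes through a saddle point 8.4 kcal/mol above the start. The path was traced from one starting conformer. The second minimum sits 1.1 kcal/mol below the first, which gives 9.5 kcal/mol for the reverse step. Zero-point energy is missing from the electronic energies, while a hydrogen moves in this step. Just this one step of the cycle was computed. Which carbon ends on cobalt was set by the drawing and not found by the calculation.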